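Consider the rearrangement `[H]/N=[CH:4]/[C@H:7](C)[C:2](N)=[O:9]>>[H]/N=[CH:4]/[O:9]/[C:2](N)=[CH:7]/C`, in which one molecule gives one molecule. How high is the barrier, and where does the transition state stand between the two sides? On the convention wanted: energies are given in electronic energy at B3LYP-D3/TZVP in the gas phase, unless something else is named, and a barrier is counted from the reactant as the data set optimised it on its own. The energies are the RGD1 data set's own, at B3LYP-D3/TZVP; the set assigned the saddle point to this reaction with a trained classifier and reports no path followed from it at a DFT level; bond orders and charges are ours, at B3LYP-D3(BJ)/def2-SVP on the data set's geometries.

Which bonds change? In the reactant C4 is the carbon of the imine group and is bonded to C7. C7 also carries a methyl group and the amide carbon C2, and C2 is doubly bonded to O9. In the product C4 is bonded to O9. So C7-C4 breaks and C4-O9 forms. Between the same two drawings C7-C2 rises to a double bond and C2-O9 drops to a single bond. The imine carbon has changed its partner from the carbon next to the amide to the amide oxygen.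

What shape does the saddle point have? The four reacting atoms C4, C7, C2 and O9 form a ring of four atoms.

How high should the barrier be, judged from the structures alone? The forecaster reasoned that a four-centre shift of a carbon fragment has no good orbital overlap for a single-step process. It reasoned further that a whole carbon-carbon bond has to be given up, so the cost should be high. The forecaster thought that the lone pair on the imine nitrogen could ease electron deficiency at C4. It thought that the lone pair on the amide nitrogen would make O9 a usable nucleophile. The methyl group on C7 was expected to help the new double bond.

For this case the calculation gives a 74.0 kcal/mol barrier in electronic energy at B3LYP-D3/TZVP in the gas phase (above the reactant as the data set optimised it on its own). On the height: the blind forecast of 48.0 kcal/mol for the barrier in electronic energy at B3LYP-D3/TZVP in the gas phase (above the reactant as the data set optimised it on its own) came out 26.0 kcal/mol too low.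

What does the step cost between the two sides? The calculation gives a reaction energy of 27.0 kcal/mol in electronic energy at B3LYP-D3/TZVP in the gas phase (between the molecules of the two sides, each as the data set optimised it on its own). For the way back it gives a reverse barrier of 47.0 kcal/mol in electronic energy at B3LYP-D3/TZVP in the gas phase (above the product as the data set optimised it on its own).

How long are the two partial bonds at the saddle point? The forecaster expected both to be stretched and roughly balanced, with the carbon-carbon contact expected to be the longer of the two.

The calculated geometry shows lengths of 1.68 Å for C4-O9 and 2.05 Å for C7-C4 at the transition state. On the new bond to oxygen: the forecast of 1.95 Å for C4-O9 came out 0.27 Å too long. On the bond that is given up: the forecast of 2.05 Å for C7-C4 came out exactly right, which counts as a hit.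

How far has each bond changed at the saddle point? A word on the measures used: the charges are IAO charges and the bond orders are of Wiberg's kind, in the IAO basis, at B3LYP-D3(BJ)/def2-SVP on the data set's geometries. The calculation gives a bond order of 0.57 for C4-O9 at the transition state and a bond order of 0.41 for C7-C4. In shares of the change, C4-O9 stands at 53% of its change in bond order, and C7-C4 stands at 59% of its change in bond order. On the mean of the two: the two forming and breaking bonds have made 56% of their change in bond order on average. The two bonds inside the amide unit show a bond order of 1.20 for C7-C2 and a bond order of 1.25 for C2-O9. The calculation also gives a synchronicity of 0.95 at the transition state.

Where does the charge sit in the ring of four? The calculation finds a charge of 0.20 e on C4 at the transition state, a charge of -0.31 e on C7 and a charge of -0.42 e on O9.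

Where does the transition state stand? By the calculation, the transition state is central.

The answer: a barrier of 74.0 kcal/mol in electronic energy at B3LYP-D3/TZVP in the gas phase (above the reactant as the data set optimised it on its own); a central transition state.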